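Which bonds are new and which are gone on the product side of `C[N:4]=[N+:1]=[N-:6].C/[CH:3]=[CH:2]/C=O>>C[N:4]1[N:1]=[N:6][C@H:3](C)[C@H:2]1C=O`, and what sits at the reacting atoms?

The ring of atoms in which the bonds change runs N4, N1, N6, C3, C2 and back to N4, five atoms in all. As drawn, from left to right, this step is a 1,3-dipolar cycloaddition of an azide to an alkene.

On the left stand two molecules. The azide is a chain of three nitrogens, N4, N1 and N6, with a methyl group on N4, a formal positive charge on N1 and a formal negative charge on N6. The alkene has its double bond between C2 and C3, with an aldehyde group on C2 and a methyl group on C3, these two groups trans across the double bond as drawn. On the right stands one molecule, a five-membered ring of three nitrogens and two carbons, free of formal charges. Two bonds are new: N4-C2, which joins the nitrogen bearing the methyl group to the carbon bearing the aldehyde group, and N6-C3, which joins the terminal nitrogen to the carbon bearing the methyl group. None is lost outright: N4-N1 drops to a single bond, and C2-C3 drops to a single bond. C2 and C3 are stereocentres in the drawn product.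

Both reaction energies are differences between the separate, relaxed molecules of the two sides, product side less reactant side; the class is one in which two molecules become one; the geometries, the harmonic frequencies and the energies all come from one level, B3LYP-D3(BJ)/def2-SVP in the gas phase. A correction of +3.9 kcal/mol leads from this step's reaction energy of -24.1 kcal/mol in electronic energy to -20.2 kcal/mol with zero-point energy. The correction is a change in zero-point energy, the energy that every vibration keeps even at absolute zero: where two molecules join, part of their translation and rotation turns into new vibrations, which add to the product side's zero-point energy. Over 22,029 computed steps of every class in which two molecules become one (up to 28 non-hydrogen atoms), the corrections centre on a median of +4.5 kcal/mol, with four in five between +3.4 kcal/mol and +5.6 kcal/mol; for a similar step of a class not counted here: add 4.5 kcal/mol to its electronic reaction energy; margin 1.1 kcal/mol. That margin comes from the classes counted, most of them cycloadditions, and holds less often outside them. In this one class 636 steps are counted: median correction +4.0 kcal/mol, four fifths of them between +3.6 kcal/mol and +4.5 kcal/mol; this step's own correction lies inside that range. The class's rule gives a further step's reaction energy with zero-point energy as its electronic reaction energy plus 4.0 kcal/mol, give or take 0.5 kcal/mol (how far that range reaches from its median); what the margin covers is the correction's spread, not the error of a reaction energy. For this step the coarser estimate is -19.6 kcal/mol, the computed value -20.2 kcal/mol: 0.6 kcal/mol away, inside the coarser rule's margin of 1.1 kcal/mol. Worked with the class's median, -24.1 kcal/mol plus 4.0 kcal/mol comes to -20.1 kcal/mol, 0.1 kcal/mol from the computed -20.2 kcal/mol, inside the class's margin of 0.5 kcal/mol; here the class's rule comes nearer.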